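`c1ccc([C:2]#[N+:1][S-:4])cc1.COC(=O)OC[C:3]#[CH:7]`

The bonds to be made are C2-C3 and S4-C7, and the reaction that calls for them is drawn as `c1ccc([C:2]#[N+:1][S-:4])cc1.COC(=O)OC[C:3]#[CH:7]>>COC(=O)OC[c:3]1[c:2](-c2ccccc2)[n:1][s:4][cH:7]1`. As drawn, from left to right, this step is a 1,3-dipolar cycloaddition of a nitrile sulfide to an alkyne.

The first molecule is benzonitrile sulfide: a phenyl group stands on C2, a triple bond runs from C2 to N1, and the sulfur atom S4 is attached to N1. N1 carries the formal positive charge and S4 the formal negative charge, and the molecule as a whole is neutral. The second molecule is the methyl carbonate of propargyl alcohol. Its carbon-carbon triple bond runs between C3 and C7. C7 is the terminal alkyne carbon and carries one hydrogen. C3 is the internal alkyne carbon and carries a methylene group, whose oxygen belongs to the methyl carbonate group.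

C2 and S4 are the two ends of the three-atom chain through N1, and C3 and C7 are the two ends of the alkyne unit. The new bond C2-C3 joins the carbon that bears the phenyl group to the carbon that bears the methylene group. The new bond S4-C7 joins the sulfur atom to the carbon that bears the hydrogen. The product is an isothiazole, a five-membered ring of C3, C2, N1, S4 and C7, drawn with no formal charges. C2-N1 and C3-C7, drawn as triple bonds in the reactants, are ring bonds in this product.

A solvent model enters by single points alone, on the geometries optimised in the gas phase; barriers are heights above the separated molecules; every barrier here is an electronic energy at B3LYP-D3(BJ)/def2-SVP. From the gas phase to a conductor-like polarizable continuum model of acetonitrile this step's barrier goes from 6.3 kcal/mol to 8.8 kcal/mol, and the shift is +2.5 kcal/mol. Across the 413 steps counted in this class, this change of medium moves the barrier by +2.5 kcal/mol in the median; +1.9 kcal/mol to +3.8 kcal/mol covers eight of ten steps; this step is one of the counted; it lies within that span. Turning to a further step of this class, the estimate of the barrier in the conductor-like model of acetonitrile is the value in the gas phase plus 2.5 kcal/mol, in most cases within 1.3 kcal/mol, the farthest that the span runs from its median; the margin takes up the spread of the shift: how near a continuum model comes to a real solvent is another matter; at 1.3 kcal/mol the margin is over half of the median's 2.5 kcal/mol: the rule says which way the barrier shifts rather than how far. Put to this step, the rule gives 6.3 kcal/mol plus 2.5 kcal/mol, or 8.8 kcal/mol: to the tenth the barrier computed in the conductor-like model of acetonitrile; the barrier in the gas phase, left as it is, lies 2.5 kcal/mol from the value computed in the conductor-like model of acetonitrile.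

How often such an estimate holds was counted on some computed cases of the class; for further cases it may hold less often.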